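Look at the ring before anything else. In `C[c:4]1[n:2][o:3][nH:6][c:5]1=O` five atoms close the cycle: C4, N2, O3, N6 and C5. C4 carries a methyl group, N6 carries a hydrogen, and C5 carries the carbonyl oxygen outside the ring. O3 sits between two nitrogen atoms.

What has to happen? The products are `C[C-:4]=[N+:2]=[O:3]` and `O=[C:5]=[NH:6]`, so the ring is cut in two places. C5-C4 breaks, and N6-O3 breaks. One fragment keeps C4, N2 and O3 with the methyl group. The other fragment keeps C5 and N6 with the carbonyl oxygen and the hydrogen. The reacting atoms form a ring of five atoms at the transition state.

What would you expect from the drawing alone? A forecaster who saw only the structures reasoned that the nitrogen-oxygen link would be the weak one of the pair. It reasoned that lone pairs on both of its ends should help it go, and that the nitrogen lone pair could then lean toward the neighbouring carbonyl. The forecaster thought the carbon-carbon link strong and tied into the conjugated part of the ring, so it expected that bond to move second. The forecaster pictured the carbon-carbon cut finishing beyond the saddle with no hidden minimum, so the path should run in one stage. The forecaster assumed that opening a stabilised ring into two small unsaturated molecules would cost energy, so the transition state should be late. The forecaster argued that a strong bond and the ring conjugation would both have to be given up, so the barrier should be high.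

Now walk the path with me. Two conventions are needed. For the energies, the level is B3LYP-D3(BJ)/def2-SVP in the gas phase and the energies are given in electronic energy, unless something else is named; a barrier is counted from the minimum at the reactant end of the path. For the bonds, bond orders are Wiberg bond orders in the IAO basis.

Where do the two breaking bonds stand near the start of the stretch? Keep your eye on the two sides of the ring: 4% into the stretch of the path in which the bonds change, the electronic energy at B3LYP-D3(BJ)/def2-SVP in the gas phase stands at 9.3 kcal/mol above the minimum at the reactant end of the path; C5-C4 is 1.49 Å long (bond order 0.98), N6-O3 is 1.61 Å long (0.87).

Next, go to the top of the profile and look at the same two bonds again: 61% into that stretch the energy stands at 37.4 kcal/mol; C5-C4 is 1.80 Å long (bond order 0.54), N6-O3 is 2.20 Å long (0.27).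

Which of the two cuts comes first? On the sequence, the blind forecast that N6-O3 would change before C5-C4 along the path holds: along the path N6-O3 changes before C5-C4.

Is there a resting place anywhere between the ring and the fragments? On the shape of the path, the forecast that the path would run in one stage holds: the path has a single stage.

Where does the saddle sit between ring and fragments? On its position, the forecast that the transition state would be late does not hold: judged by how far the bond changes have come, the transition state is central.

How high is the climb? For the path itself the calculation gives a barrier of 37.4 kcal/mol in electronic energy above the minimum at the reactant end of the path at B3LYP-D3(BJ)/def2-SVP in the gas phase. On the same geometries the calculation gives a barrier of 47.8 kcal/mol in electronic energy above the minimum at the reactant end of the path at ωB97M-V/def2-TZVP//B3LYP-D3(BJ)/def2-SVP in the gas phase. As for the height, the blind forecast of 45.0 kcal/mol for the barrier in electronic energy above the minimum at the reactant end of the path at B3LYP-D3(BJ)/def2-SVP in the gas phase came out 7.6 kcal/mol too high.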